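How do I read this step from its structures, and what does it come to in numbers?

Start with the drawing: `COC(OC)[C:8](=[C:3]=[O:4])[C:7](C)=[O:6].C[C:5]#[CH:10]>>COC(OC)[c:8]1[c:3](=[O:4])[cH:10][c:5](C)[o:6][c:7]1C`.

As drawn, from left to right, this step is a [4+2] cycloaddition of an alpha-oxoketene with an alkyne to a 4H-pyran-4-one.

On the left stands the alpha-oxoketene. The dimethoxymethyl group stands on C8. The ketene carbon is C3, with O4 as its oxygen. C8 also carries the acetyl group, with C7 as its carbonyl carbon, O6 as its oxygen and a methyl group on C7. The partner is propyne, an alkyne with a methyl group on C5 and a hydrogen on C10.

On the right stands one molecule, with a six-membered ring of C8, C3, C10, C5, O6 and C7. Two bonds are new. O6-C5 joins the acetyl oxygen to the alkyne carbon with the methyl group, and C3-C10 joins the ketene carbon to the alkyne carbon with the hydrogen. No pair of bonded atoms comes apart, and all the atoms of the two reactants are in the one product. O6-C7 drops to a single bond. C8-C3 drops to a single bond too. C7-C8 rises to a double bond. C5-C10, a triple bond in propyne, is a double bond in the ring.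

The geometries, the harmonic frequencies and the energies all come from one level, B3LYP-D3(BJ)/def2-SVP in the gas phase; a reaction energy here is the product side's energy less the reactant side's, taken between the separate, relaxed molecules of the two sides; the class is one in which two molecules become one. A correction of +5.5 kcal/mol leads from this step's reaction energy of -65.2 kcal/mol in electronic energy to -59.7 kcal/mol with zero-point energy. Every vibration keeps some energy even at absolute zero, its zero-point energy; two molecules end as one, so free motion has turned into further vibrations, and the product side holds more zero-point energy. Leaving the class aside and counting all 22,029 computed steps in which two molecules become one, none larger than 28 non-hydrogen atoms, the correction has a median of +4.5 kcal/mol, and four in five lie between +3.4 kcal/mol and +5.6 kcal/mol; so a step of no known class is estimated by its electronic reaction energy plus 4.5 kcal/mol, with 1.1 kcal/mol as the margin. That count is mostly of cycloadditions, though, and a whole class of any kind can lie outside its margin. +5.6 kcal/mol is the median correction of 277 counted steps of this one class; four in five of them lie from +5.1 kcal/mol to +6.2 kcal/mol; this step lies inside that range. The class's rule gives a further step's reaction energy with zero-point energy as its electronic reaction energy plus 5.6 kcal/mol, give or take 0.6 kcal/mol, as far as that range reaches from the median; it is the correction's spread that the margin measures: how accurate the reaction energy is at this level is another matter. On this step the coarser rule gives -60.7 kcal/mol against -59.7 kcal/mol computed: 1.0 kcal/mol apart, inside the coarser rule's margin of 1.1 kcal/mol. By the class's median, -65.2 kcal/mol plus 5.6 kcal/mol, the estimate for this step is -59.6 kcal/mol: a gap of 0.1 kcal/mol to the computed -59.7 kcal/mol, inside the class's margin of 0.6 kcal/mol; of the two the class's rule lands nearer.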